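What does this step between a triazine and an alkyne do, atom by atom, and what margin do I keep on its numbers for a further step of the same class?

Good question, and the drawing is the place to begin: `Brc1ccc(-[c:3]2nc[cH:5][n:1][n:2]2)cc1.COC[C:7]#[CH:9]>>COC[c:7]1[c:3](-c2ccc(Br)cc2)nc[cH:5][cH:9]1.[N:1]#[N:2]`. On the left, the triazine is a six-membered ring of three nitrogens and three carbons. Its C3 carries a para-bromophenyl group and has N2 and a further ring nitrogen as neighbours. Across the ring, C5 carries one hydrogen and has N1 and a ring carbon with its own hydrogen as neighbours. In the alkyne, C7 carries the methoxymethyl group, and C9 is the terminal carbon with one hydrogen.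

As drawn, from left to right, this step is a Diels-Alder reaction of a triazine or pyridazine with an alkyne in which dinitrogen leaves in the same kinetic step.

From the saddle point the path followed at this level leads down to the aromatic ring and dinitrogen and passes the bicyclic adduct's geometry without stopping at a minimum.

Now read the two sides against each other. The right side holds two molecules: a pyridine, which is a six-membered ring with one nitrogen, and dinitrogen. Two bonds form, C3-C7 and C5-C9, each joining a carbon of the triazine to a carbon of the alkyne. Two bonds break, C3-N2 and N1-C5. The atoms N1 and N2 make up the dinitrogen, drawn with a triple bond between them. In the pyridine, C3 bears the para-bromophenyl group and lies between the ring nitrogen and C7, which bears the methoxymethyl group. C7 and C9, joined by a triple bond in the alkyne, are ring neighbours here, and C9 and C5 each bear one hydrogen.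

The energies are electronic, in the gas phase; the geometries come from B3LYP-D3(BJ)/def2-SVP and stay the same at both levels; each reaction energy is taken between the separate, relaxed molecules of the two sides. For this step the calculation gives a reaction energy of -91.6 kcal/mol at B3LYP/def2-SVP and of -96.9 kcal/mol at B3LYP-D3(BJ)/def2-SVP; that is a shift of -5.3 kcal/mol. Within the class, over 296 counted steps, the shift has its median at -4.1 kcal/mol; -5.8 kcal/mol to -3.1 kcal/mol holds eight of ten; this step, one of those counted, lies inside that span. For a further step in this class, the estimate of the reaction energy at B3LYP-D3(BJ)/def2-SVP is the value at B3LYP/def2-SVP less 4.1 kcal/mol, allowing 1.7 kcal/mol (how far that span reaches from its median); the margin tells how well the one level can stand in for the other in this class, not how accurate either is. This step by the rule: -91.6 kcal/mol less 4.1 kcal/mol comes to -95.7 kcal/mol, against -96.9 kcal/mol at B3LYP-D3(BJ)/def2-SVP; the two values lie 1.2 kcal/mol apart, inside the margin; taken over unchanged, the value at B3LYP/def2-SVP would lie 5.3 kcal/mol from the one at B3LYP-D3(BJ)/def2-SVP.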